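`Fc1ccc([C@H:3]2[CH:1]=[CH:9][S:4]2)cc1>>Fc1ccc(/[CH:3]=[CH:1]/[CH:9]=[S:4])cc1`

`N#CC[C@@H:3]1[CH:1]=[CH:9][S:4]1>>N#CC/[CH:3]=[CH:1]/[CH:9]=[S:4]`

Taken from left to right as drawn, the one reaction is a four-electron ring opening of a 2H-thiete and so is the other. Both left-hand sides hold a four-membered ring of three carbon atoms and one sulfur atom, and both right-hand sides hold an open chain with a carbon-sulfur double bond at its end. In each ring, S4 is bonded to C3 and to C9, and C3 is a saturated carbon that carries one hydrogen. S4-C3 breaks, the ring is gone, and S4 is left bonded to C9 alone. C9-C1, the double bond of the ring, drops to a single bond. C1-C3 rises to a double bond, and S4-C9 rises to a double bond as well. One group differs between the two reactions, and it stands on C3, an atom whose bonds change, on both sides. In the 4-fluorophenyl member, C3 carries a benzene ring through one ring carbon, with a fluorine atom on the ring carbon opposite that attachment. In the cyanomethyl member, C3 carries a methylene carbon that bears a cyano group. On the right-hand side, C3 is the end of the four-atom chain opposite S4, and the group is attached there to the new double bond. Neither the level nor the medium changes: each number is a reaction energy at B3LYP-D3(BJ)/def2-SVP in the gas phase; the structures of reactants and products were optimised once, at B3LYP-D3(BJ)/def2-SVP, and their harmonic frequencies come from that level too; a reaction energy is, for both members, the difference between the reactant and the product, each at its lowest located minimum, left-hand side subtracted from right-hand side; two reaction energies within 1.0 kcal/mol of each other are too close to call; otherwise the more negative one is named as the lower; in the free energies the temperature is 298.15 K and each molecule is an ideal gas at 1 atm. In electronic energy the reaction energy of the 4-fluorophenyl member is -14.7 kcal/mol and that of the cyanomethyl member -8.7 kcal/mol; the two differ by 6.0 kcal/mol, with the 4-fluorophenyl member the lower. In free energy, -15.1 kcal/mol is computed as the reaction energy of the 4-fluorophenyl member, -9.8 kcal/mol as that of the cyanomethyl member, so that the 4-fluorophenyl member lies 5.3 kcal/mol lower. Subtracting the 4-fluorophenyl member's reaction energy from the cyanomethyl member's gives the energy of a formal exchange: the cyanomethyl member's reaction forwards, the 4-fluorophenyl member's backwards. The 4-fluorophenyl member's reaction energy shifts by -0.4 kcal/mol between electronic energy and free energy; the cyanomethyl member's shifts by -1.1 kcal/mol; with its sign, the difference is +6.0 kcal/mol before and +5.3 kcal/mol after the change, 0.7 kcal/mol apart. From 31 reactions of this class 35 pairs were formed and counted: the median sizes are 0.4 kcal/mol for the shift of a reaction energy and 0.3 kcal/mol for the change of a difference; in eight pairs out of ten the change stays at 0.7 kcal/mol or less; a lower member can be named in electronic energy in 26 pairs: in free energy the same member is lower in 26, the other in none, and the call is too close in none; this pair was itself counted. If the pair is a new one of this class, the difference in electronic energy is kept as the estimate in free energy, with 0.7 kcal/mol either way covering eight cases out of ten; in 26 of the 26 ranked pairs the lower member stays the same; the 0.3 kcal/mol of a difference compares with 0.4 kcal/mol for a reaction energy on its own: larger, though not double; agreement between the two settings is counted; the accuracy of the harmonic treatment is a separate matter. For this pair the rule is off by 0.7 kcal/mol, a miss within the 0.7 kcal/mol that covers eight pairs in ten; the 4-fluorophenyl member stays the lower member, in electronic energy and in free energy.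

How often such an estimate holds was counted on some computed cases of the class; for further cases it may hold less often.

With the geometries unchanged, a better level, ωB97M-V/def2-TZVP, gives electronic reaction energies of -7.1 kcal/mol for the 4-fluorophenyl member and -2.8 kcal/mol for the cyanomethyl member.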